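Start with the frontier orbital energies of the two molecules in `C[Si:2]Cl.CCC[SiH:5](C)C>>CCC[Si:5](C)(C)[Si@@H:2](C)Cl`, where partner A is `C[Si:2]Cl`, which bears Si2, and partner B is `CCC[SiH:5](C)C`, which bears H5 and Si5. Partner A has the HOMO of partner A at -6.4 eV at B3LYP-D3(BJ)/def2-SVP and the LUMO of partner A at -2.6 eV at B3LYP-D3(BJ)/def2-SVP. Partner B has the HOMO of partner B at -7.7 eV at B3LYP-D3(BJ)/def2-SVP and the LUMO of partner B at 1.2 eV at B3LYP-D3(BJ)/def2-SVP.

Which pairing of filled and empty orbital lies closer? The gap from the HOMO of partner B to the LUMO of partner A at B3LYP-D3(BJ)/def2-SVP, 5.0 eV, is smaller than the gap from the HOMO of partner A to the LUMO of partner B at B3LYP-D3(BJ)/def2-SVP, 7.7 eV.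

As drawn, from left to right, this step is an insertion of a silylene into the Si-H bond of a hydrosilane. The silylene in this step bears a chlorine atom on its silicon.

What do the drawn structures demand? Si2 bears a methyl group and a chlorine atom, while Si5 bears a propyl group, two methyl groups and H5. Si2-Si5 forms, Si2-H5 forms, and Si5-H5 breaks.

Does charge really pass between the partners on the way? By bond order is meant the Wiberg bond order in the IAO basis, by charge the IAO charge, at B3LYP-D3(BJ)/def2-SVP. At the saddle point, partner B has given up 0.17 e of charge at the transition state, and partner A has taken up 0.17 e of charge at the transition state.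

How long are the three bonds at that point? The optimised structure has 2.42 Å for Si2-Si5 and 1.65 Å for Si2-H5 and 1.81 Å for Si5-H5 at the transition state.

How far has each bond come? The calculation finds an Si2-Si5 bond order of 0.61, an Si2-H5 bond order of 0.64 and an Si5-H5 bond order of 0.30. For the two bonds at H5, Si2-H5 and Si5-H5 are about equally far along at the transition state.

Where between the two ends does this structure lie? On average the three forming and breaking bonds stand at 59% of their change in bond order at the transition state, and the saddle point is central.

Is there any intermediate on the way? The path runs in one stage, with a synchronicity of 0.97 at the transition state.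

Which motion carries the molecules across? The saddle point has a single imaginary frequency of 330i cm-1, and Si5-H5 makes up 86% of the stretching of the three forming and breaking bonds in the imaginary mode.

What does the reshaping of each partner cost? Energies enter here. The setting, unless another is named: electronic energy, ωB97M-V/def2-TZVP//B3LYP-D3(BJ)/def2-SVP, the gas phase, with a barrier measured from the separated molecules. For the bending, the electronic distortion energy of partner B at B3LYP-D3(BJ)/def2-SVP in the gas phase, 26.1 kcal/mol, is larger than that of partner A, 1.7 kcal/mol. Once bent, the partners meet with an electronic interaction energy of -28.2 kcal/mol between the two distorted partners at the transition state at B3LYP-D3(BJ)/def2-SVP in the gas phase.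

How high is the pass itself? The climb comes out as a barrier that comes to 1.4 kcal/mol in electronic energy above the separated molecules at ωB97M-V/def2-TZVP//B3LYP-D3(BJ)/def2-SVP in the gas phase. Beside it stands a barrier that comes to 9.2 kcal/mol in electronic energy above the complex of the two partners at ωB97M-V/def2-TZVP//B3LYP-D3(BJ)/def2-SVP in the gas phase.

Where does the step end? The silicon-silicon product stands at a -43.1 kcal/mol reaction energy in electronic energy between the separate, relaxed molecules of the two sides at ωB97M-V/def2-TZVP//B3LYP-D3(BJ)/def2-SVP in the gas phase.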